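`C/[N+:9]([O-:2])=[CH:7]/c1ccc(Cl)cc1.c1cc([C:5]#[CH:6])co1`

Two bonds have to be made, C7-C5 and O2-C6, and the drawing shows where they go: `C/[N+:9]([O-:2])=[CH:7]/c1ccc(Cl)cc1.c1cc([C:5]#[CH:6])co1>>C[N:9]1[O:2][CH:6]=[C:5](c2ccoc2)[C@@H:7]1c1ccc(Cl)cc1`. Nothing is drawn as cut outright, but C7-N9 drops to a single bond and C5-C6 drops to a double bond. On the left, C7 carries the chlorophenyl ring, N9 carries a methyl group and the positive charge, and O2 carries the negative charge. In the other reactant, C5 carries the furan ring and C6 is the end carbon with its hydrogen. The new ring holds five atoms: N9, O2, C6, C5 and C7.

As drawn, from left to right, this step is a 1,3-dipolar cycloaddition of a nitrone to an alkyne.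

As someone deciding whether to set this up, I want to know how high the climb is. Is there one number for it? How does the number move with the kind of energy, the method and the medium?

Here the level is ωB97M-V/def2-TZVP//B3LYP-D3(BJ)/def2-SVP in the gas phase, energies are told in electronic energy and a barrier is measured from the separated molecules, save where something else is named. The calculation places the saddle point at a 15.3 kcal/mol barrier in electronic energy above the separated molecules at ωB97M-V/def2-TZVP//B3LYP-D3(BJ)/def2-SVP in the gas phase.

Now go through the kinds of energy for that same saddle point. With zero-point energy included, the step has a 16.0 kcal/mol barrier in electronic energy with zero-point energy above the separated molecules at ωB97M-V/def2-TZVP//B3LYP-D3(BJ)/def2-SVP in the gas phase. Enthalpy gives a 15.7 kcal/mol barrier in enthalpy above the separated molecules at ωB97M-V/def2-TZVP//B3LYP-D3(BJ)/def2-SVP in the gas phase. The next quantity is the one that enters the rate of a step: the gap between the saddle point and the starting molecules with all the thermal motion at a given temperature counted in. Passing to free energy brings a 28.7 kcal/mol barrier in free energy (harmonic, 1 atm) above the separated molecules at ωB97M-V/def2-TZVP//B3LYP-D3(BJ)/def2-SVP in the gas phase. A separate treatment of the low modes brings a 30.0 kcal/mol barrier in free energy (low modes after Grimme, 1 atm) above the separated molecules at ωB97M-V/def2-TZVP//B3LYP-D3(BJ)/def2-SVP in the gas phase. A change of standard state brings a 26.8 kcal/mol barrier in free energy (harmonic, 1 M) above the separated molecules at ωB97M-V/def2-TZVP//B3LYP-D3(BJ)/def2-SVP in the gas phase. With both changes made, the step has a 28.1 kcal/mol barrier in free energy (low modes after Grimme, 1 M) above the separated molecules at ωB97M-V/def2-TZVP//B3LYP-D3(BJ)/def2-SVP in the gas phase. The method used for the geometry has a figure of its own for the move from electronic to free energy: at B3LYP-D3(BJ)/def2-SVP in the gas phase, free energy (harmonic, 1 atm) in place of electronic energy raises the barrier, counted from the separated molecules, by 13.4 kcal/mol.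

Next, keep the structures and swap the method. Keeping the structures of the saddle point and of the minima on both sides as B3LYP-D3(BJ)/def2-SVP gave them, the barrier in electronic energy above the separated molecules in the gas phase is 10.9 kcal/mol at B3LYP-D3(BJ)/def2-SVP, 20.8 kcal/mol at B3LYP/6-31G(d), 15.9 kcal/mol at B3LYP-D3(BJ)/def2-TZVP, 16.4 kcal/mol at ωB97X-D/6-311+G(d,p) and 15.3 kcal/mol at ωB97M-V/def2-TZVP. Set against the geometry's own level, from B3LYP-D3(BJ)/def2-SVP to B3LYP-D3(BJ)/def2-TZVP//B3LYP-D3(BJ)/def2-SVP the barrier, counted from the separated molecules, rises by 5.0 kcal/mol; both barriers are in electronic energy in the gas phase. Taking the same starting value, from B3LYP-D3(BJ)/def2-SVP to ωB97X-D/6-311+G(d,p)//B3LYP-D3(BJ)/def2-SVP the barrier, counted from the separated molecules, rises by 5.5 kcal/mol; both barriers are in electronic energy in the gas phase. From that value again, from B3LYP-D3(BJ)/def2-SVP to B3LYP/6-31G(d)//B3LYP-D3(BJ)/def2-SVP the barrier, counted from the separated molecules, rises by 9.9 kcal/mol; both barriers are in electronic energy in the gas phase.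

Solvent comes last, with two solvents and two models for each. The barrier, counted from the separated molecules, rises by 3.9 kcal/mol on the way from the gas phase into a conductor-like polarizable continuum model of acetonitrile, at B3LYP-D3(BJ)/def2-SVP, in electronic energy. With the second model, the barrier, counted from the separated molecules, rises by 3.5 kcal/mol on the way from the gas phase into the SMD (solvation model based on density) continuum model of acetonitrile, at B3LYP-D3(BJ)/def2-SVP, in electronic energy. Turning to the other solvent, the barrier, counted from the separated molecules, rises by 2.1 kcal/mol on the way from the gas phase into a conductor-like polarizable continuum model of toluene, at B3LYP-D3(BJ)/def2-SVP, in electronic energy. With its second model, the barrier, counted from the separated molecules, rises by 2.4 kcal/mol on the way from the gas phase into the SMD (solvation model based on density) continuum model of toluene, at B3LYP-D3(BJ)/def2-SVP, in electronic energy.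

The step shows a -33.2 kcal/mol reaction energy in electronic energy between the minima at the two ends of the path at B3LYP-D3(BJ)/def2-SVP in the gas phase. It ends with a -38.3 kcal/mol reaction energy in electronic energy between the minima at the two ends of the path at ωB97M-V/def2-TZVP//B3LYP-D3(BJ)/def2-SVP in the gas phase.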